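`C[S:9]c1cccc(F)c1.C[C:7](=[O:2])[O:4][OH:5]`

Let's start with what is on the board. S9 carries a methyl group and an aryl ring, and that ring has a fluorine meta to the sulfur. In the peracid, H5 sits on O5, O5 is joined to O4, and O4 sits on C7, which also carries the methyl group and the carbonyl oxygen O2. Here is the step as drawn: `C[S:9]c1cccc(F)c1.C[C:7](=[O:2])[O:4][OH:5]>>C[S@@:9](c1cccc(F)c1)=[O:5].C[C:7]([OH:2])=[O:4]`.

As drawn, from left to right, this step is an oxidation of a sulfide or thiophene at sulfur by a peracid.

The barrier is computed for the neutral sulfide and the neutral peracid in the gas phase, so it gives no rate, and this step alone does not show how a sulfide compares with its sulfoxide.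

Reading the drawing, S9-O5 forms and O5-O4 breaks in the same step, while O5-H5 breaks and H5-O2 forms. C7-O2 drops to a single bond and O4-C7 gains double-bond character.

What might we expect from the structures alone? The forecaster pictured the sulfur lone pair attacking O5 with the proton moving to O2 in the same motion. It reasoned that the aryl ring and the meta fluorine would make this sulfur a slightly weaker nucleophile than one without the fluorine. That should raise the barrier a little. The weak peroxide bond and the built-in proton shift should keep it in check. The forecaster argued that a polar transition state with no solvent around it would sit somewhat higher. For the overall energy, the forecaster reasoned that trading a very weak oxygen-oxygen bond for a strong sulfur-oxygen bond would make the step strongly downhill.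

Now we need our ground rules: unless something else is named, barriers are counted from the separated molecules and given in electronic energy, in the gas phase, at ωB97M-V/def2-TZVP//B3LYP-D3(BJ)/def2-SVP. The calculation gives a barrier of 17.7 kcal/mol in electronic energy above the separated molecules at ωB97M-V/def2-TZVP//B3LYP-D3(BJ)/def2-SVP in the gas phase. The blind forecast of 16.0 kcal/mol for the barrier in electronic energy above the separated molecules at ωB97M-V/def2-TZVP//B3LYP-D3(BJ)/def2-SVP in the gas phase came out 1.7 kcal/mol too low, which counts as a hit.

Let's walk through the kinds of energy. With zero-point energy we stand at a barrier of 17.2 kcal/mol in electronic energy with zero-point energy above the separated molecules at ωB97M-V/def2-TZVP//B3LYP-D3(BJ)/def2-SVP in the gas phase. Enthalpy comes next, with a barrier of 17.4 kcal/mol in enthalpy above the separated molecules at ωB97M-V/def2-TZVP//B3LYP-D3(BJ)/def2-SVP in the gas phase. Free energy enters with a barrier of 27.7 kcal/mol in free energy (harmonic, 1 atm) above the separated molecules at ωB97M-V/def2-TZVP//B3LYP-D3(BJ)/def2-SVP in the gas phase.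

The treatment of low modes after Grimme gives each vibration an entropy between that of a harmonic oscillator and that of a free rotor, closer to the rotor the softer the vibration, and it leaves zero-point energy and enthalpy harmonic.

That treatment brings us to a barrier of 29.5 kcal/mol in free energy (low modes after Grimme, 1 atm) above the separated molecules at ωB97M-V/def2-TZVP//B3LYP-D3(BJ)/def2-SVP in the gas phase. Changing the standard state gives a barrier of 25.8 kcal/mol in free energy (harmonic, 1 M) above the separated molecules at ωB97M-V/def2-TZVP//B3LYP-D3(BJ)/def2-SVP in the gas phase. The low-mode treatment at that standard state gives a barrier of 27.6 kcal/mol in free energy (low modes after Grimme, 1 M) above the separated molecules at ωB97M-V/def2-TZVP//B3LYP-D3(BJ)/def2-SVP in the gas phase.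

Where do we count from? Counted from the complex of the two partners the barrier in electronic energy at B3LYP-D3(BJ)/def2-SVP in the gas phase is 9.8 kcal/mol higher than counted from the separated molecules. Keep basis-set superposition in mind: with a double-zeta basis, partners that sit close use each other's basis functions, so the complex and the saddle point both come out a few kcal/mol too low relative to the separated molecules. Next we have a barrier of 24.1 kcal/mol in electronic energy above the complex of the two partners at ωB97M-V/def2-TZVP//B3LYP-D3(BJ)/def2-SVP in the gas phase. For the low-mode free energy, the same zero gives a barrier of 23.0 kcal/mol in free energy (low modes after Grimme, 1 atm) above the complex of the two partners at ωB97M-V/def2-TZVP//B3LYP-D3(BJ)/def2-SVP in the gas phase.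

Where does the step lead? The two sides differ by a reaction energy of -42.3 kcal/mol in electronic energy between the separate, relaxed molecules of the two sides at ωB97M-V/def2-TZVP//B3LYP-D3(BJ)/def2-SVP in the gas phase. The blind forecast of -52.0 kcal/mol for the reaction energy in electronic energy between the separate, relaxed molecules of the two sides at ωB97M-V/def2-TZVP//B3LYP-D3(BJ)/def2-SVP in the gas phase came out 9.7 kcal/mol too low. The path ends with a reaction energy of -49.0 kcal/mol in electronic energy between the minima at the two ends of the path at ωB97M-V/def2-TZVP//B3LYP-D3(BJ)/def2-SVP in the gas phase. The geometry level gives a reaction energy of -38.4 kcal/mol in electronic energy between the minima at the two ends of the path at B3LYP-D3(BJ)/def2-SVP in the gas phase.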